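`c1cncc(-c2ccc[c:3]([N+:2]#[C-:1])c2)c1`

The reacting atoms sit in one substituent and in the ring carbon that carries it: C3, a carbon of a benzene ring, bears the isocyano group through N2, and C1 is the terminal carbon of that group. The reaction as drawn is `c1cncc(-c2ccc[c:3]([N+:2]#[C-:1])c2)c1>>c1cncc(-c2ccc[c:3]([C:1]#[N:2])c2)c1`. Both neighbours of C3 in the benzene ring are carbons bearing hydrogen. One of them stands between C3 and the ring carbon that carries the second six-membered ring, so the two substituents are meta to each other. That second ring holds a nitrogen atom of its own, which is a different atom from N2 and carries no label. On the left, N2 has a formal positive charge, C1 has a formal negative charge, and a triple bond joins them. C1 has no other neighbour. On the right, C3 is bonded to C1, N2 is the terminal atom, and neither carries a formal charge: the substituent is now a cyano group. The triple bond appears in both drawings, so the two-atom unit is attached through N2 on the left and through C1 on the right. The C3-N2 bond breaks and the C3-C1 bond forms in the same step. Both sides hold the same atoms, so this is an isomerisation, and each six-membered ring keeps all its bonds as drawn. A single saddle point joins the two minima, and the question is how high it lies.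

Energies are electronic, at B3LYP-D3(BJ)/def2-SVP; the barrier is counted from the minimum at the reactant end of the path; each number in a solvent rests on single points at the gas-phase geometries and is set against the gas phase; 0.5 kcal/mol or less counts as about the same. For this shift of the ring carbon from nitrogen to carbon, the calculation gives a barrier of 42.2 kcal/mol in the gas phase. With the conductor-like model, acetonitrile raises the barrier by 0.3 kcal/mol; toluene raises it by 0.2 kcal/mol: both count as about the same as in the gas phase. With SMD, acetonitrile lowers the barrier by 0.5 kcal/mol; toluene lowers it by 0.3 kcal/mol: both count as about the same as in the gas phase. For acetonitrile SMD leaves the barrier 0.8 kcal/mol below the conductor-like model's, the larger of the two gaps between the models. By charge is meant the IAO charge. As drawn, the labelled atoms are C1, the terminal carbon of the isocyano group, N2, the nitrogen of that group, and C3, the benzene ring carbon that carries it; at these atoms the C3-N2 bond breaks and the C3-C1 bond forms. The labelled atoms bear about as much charge, whatever its sign, at the transition state as at the reactant end of the path. In every 100 steps computed alike whose labelled atoms bear about as much charge, signs aside, at the transition state, acetonitrile in the conductor-like model lowers the barrier in 55, raises it in 12 and leaves it about the same in 33: this step belongs to the 33 with about the same barrier; in SMD acetonitrile leaves this step's barrier about the same.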